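Question: for the first reaction, `C[C:4](=[CH2:10])/[CH:12]=[CH:13]/C>>C[C:4]1=[CH:12][C@@H:13](C)[CH2:10]1`, and the second reaction, `[O:8]=[CH2:3].C=[C:6](N)[N+:7]([O-:14])=[CH2:2]>>C=[C:6](N)[O:8][CH2:3][O:14][N:7]=[CH2:2]`, which bonds change in each, and what does the calculation give on the way from the reactants to the saddle point?

The first reaction starts from a diene with four labelled carbons. C4 is an inner carbon of the diene: it bears a methyl group and holds a double bond to C10 and a single bond to C12. C10 is the methylene end of the diene, with two hydrogens and C4 as its one carbon neighbour. C12 bears one hydrogen and is the link between the two double bonds. C13 is the other end of the diene: it carries one hydrogen and a methyl group and is doubly bonded to C12, and that double bond is drawn trans.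

The second reaction has six labelled atoms in two molecules. O8 and C3 are the oxygen and the carbon of formaldehyde, joined by a double bond, and C3 bears two hydrogens. The other molecule holds the rest. C6 carries an amino group and, through a double bond, a methylene group, and its third neighbour is N7. N7 bears a formal positive charge; it is bonded to C6, doubly to the methylene carbon C2, and singly to O14. O14 bears a formal negative charge and has N7 as its one neighbour. This amino compound is neutral overall, with one positive and one negative formal charge.

Now the changes in the diene. C13-C10 forms between the two ends of the diene and closes a ring of four atoms: C4, C12, C13 and C10. C4-C10 drops to a single bond. C4-C12 rises to a double bond. C12-C13 drops to a single bond. No bond breaks. The diene goes in with two double bonds, and the product holds one, inside the ring, between C4 and C12. The product is a cyclobutene with a methyl group on C4 and another on C13. C13 now has four different neighbours, namely hydrogen, the methyl group, C12 and C10, and it is a stereocentre in the drawn product. The atoms are those of the diene, so the product is an isomer of it. At the transition state the reacting atoms form a ring of four atoms.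

In the second reaction, C6-O8 forms and C3-O14 forms, so two bonds form between the two molecules. C6-N7 breaks. C3-O8 drops to a single bond. C2-N7 is drawn as a double bond on both sides of the arrow. For the skeleton, C6 trades N7 for O8 as a neighbour and keeps its amino group and its methylene group. The carbon of formaldehyde now stands inside a chain, with C3 bonded to both O8 and O14. Read from one end, the product runs from the methylene carbon C2 to N7, to O14, to C3, to O8, to C6: an open chain. N7 and O14 are still joined, and the product is drawn with no formal charges. What is there at the end that was not there at the start is a carbon bearing two oxygens, and an oxygen on C6 where a nitrogen stood.

Side by side, the drawings share some features. Each reaction ends in one molecule, each keeps every heavy atom it started with, and each product has a carbon-carbon double bond. They part in their elements: the diene holds carbon and hydrogen alone, while the second reaction also involves nitrogen and oxygen. They part in the outcome: the first reaction makes a ring and a stereocentre, the second an open chain with neither. They part in the bonds: the first reaction forms one bond and breaks none, the second forms two and breaks one. Formal charges stand only in the second reaction, on its reactant side.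

Counting what stands left of each arrow, the second reaction starts from two molecules, the first reaction from one; in neither is a hydrogen among the atoms whose bonds form or break.

The first reaction's barriers are counted from the minimum at the reactant end of the path, the second's from the separated molecules; all stand at ωB97M-V/def2-TZVP on geometries from B3LYP-D3(BJ)/def2-SVP in the gas phase.

A frequency calculation at B3LYP-D3(BJ)/def2-SVP gives the zero-point and thermal terms; the temperature is 298.15 K.

For the first reaction, in kcal/mol: 42.8 in electronic energy, 41.4 with zero-point energy, 41.3 as an enthalpy, 40.9 as a free energy (harmonic, 1 atm), 41.5 as a free energy (low modes after Grimme, 1 M).

From electronic energy to free energy, the second reaction's barrier in kcal/mol reads 28.4 (electronic energy), 30.2 (zero-point energy added), 29.1 (enthalpy), 41.4 (free energy, harmonic, 1 atm), 39.8 (free energy, low modes after Grimme, 1 M).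

Moving the standard state from 1 atm to 1 M lowers the free-energy barrier by 1.9 kcal/mol at 298.15 K (RT ln 24.46) where two molecules become one saddle point, as in the second reaction, and leaves it as it is where one species goes in, as in the first reaction.

The low modes' treatment after Grimme moves the first reaction's barrier by about +0.6 and the second's by about +0.2 kcal/mol in the last step, apart from the standard state.

Back at the drawings, the diene trades two double bonds for one double bond and a ring, while formaldehyde joins the amino compound at two places and one carbon-nitrogen bond is lost. For these two sets of bond changes, adding zero-point energy moves the first reaction's barrier by -1.4 and the second reaction's by +1.8 kcal/mol: the first reaction's step is the lower by 3.2 kcal/mol.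

Between the ring closure of the diene and the joining of formaldehyde to the amino compound, the first reaction's barrier is the higher in both: by 14.4 kcal/mol in electronic energy and by 1.7 kcal/mol in free energy (low modes after Grimme, 1 M), a gap narrower by 12.7 kcal/mol.

The diene closes a ring of four atoms, and formaldehyde and the amino compound join in one open chain.

Zero-point energy gives -3.2, the step to enthalpy +1.0, the step to free energy -12.7 and the last step +2.2 kcal/mol to the first reaction's barrier less the second's: in sum -12.7 kcal/mol, from +14.4 kcal/mol in electronic energy to +1.7 kcal/mol in free energy (low modes after Grimme, 1 M); a plus raises the first reaction's barrier against the second's.

The largest of the four parts is that of the step to free energy; what the step to free energy gives, the last step takes back in part.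

Reaction by reaction, one molecule going in on the one side and two on the other, from enthalpy to free energy (harmonic, 1 atm) the second reaction's barrier shifts by +12.3 and the first reaction's by -0.4 kcal/mol; 12.7 kcal/mol lies between the two steps, and the higher one is the second reaction's.

The diene is one molecule and still one structure at its saddle point: the first reaction: translation 0.0, rotation +0.1, vibrations -0.5 kcal/mol: together the step of -0.4 kcal/mol from enthalpy to free energy (harmonic, 1 atm).

Formaldehyde and the amino compound, two molecules at the start, are one structure at the saddle point: the second reaction's step from enthalpy to free energy (harmonic, 1 atm), +12.3 kcal/mol, by its parts: +10.5 from translation, +4.3 from rotation, -2.5 kcal/mol from vibrations.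

The new bonds C6-O8 and C3-O14 tie formaldehyde and the amino compound into one structure, and of the two steps from enthalpy to free energy, the motion of whole molecules (translation and rotation) gives +14.8 in the second reaction and +0.1 kcal/mol in the first reaction: in the second reaction the vibrations give back a part of what the lost motion costs.

With the diene on one side and the two molecules of the second reaction on the other, the step from enthalpy to free energy is the higher for the reaction from two molecules, as in 100 of 100 pairs of this kind.

Where two molecules must meet, the saddle point has less freedom of motion than the separate molecules; the entropy lost, times the temperature, adds to the free-energy barrier.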